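`O=c1o[cH:7][cH:9][c:8](-c2ccccc2)[cH:2]1.CO[C:5]#[CH:3]>>CO[C:5]1=[CH:3][C@@H:7]2OC(=O)[C@H:2]1[C:8](c1ccccc1)=[CH:9]2`

`O=c1o[cH:7][cH:9][c:8](C(F)(F)F)[cH:2]1.CO[C:5]#[CH:3]>>CO[C:5]1=[CH:3][C@@H:7]2OC(=O)[C@H:2]1[C:8](C(F)(F)F)=[CH:9]2`

The pair shown is made of two reactions of a single class: each time, from left to right as drawn, a Diels-Alder reaction of a 2-pyrone with an alkyne.

The single change between the two structures is the group on C8 of the pyrone: a phenyl group in the phenyl member, a trifluoromethyl group in the trifluoromethyl member. On the left-hand side of each reaction stand two separate molecules. One is the pyrone, a six-membered ring of C2, C8, C9, C7, a ring oxygen and a carbonyl carbon. The other is the alkyne, with a methoxy group on C5 and a hydrogen on C3. On the right-hand side stands one bridged bicyclic molecule.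

In both members two bonds form, C2-C5 and C7-C3, and they join the alkyne across the pyrone ring. C5-C3, a triple bond on the left, is a double bond on the right. In the ring, C8-C9 rises to a double bond, C2-C8 drops to a single bond and C9-C7 drops to a single bond. No bond breaks outright. C2 and C7 become the bridgeheads, linked by three bridges of two atoms each: C5 and C3, C8 and C9, the carbonyl carbon and the ring oxygen.

The changed group sits on C8 on both sides. C8 is itself an atom whose bonds change, through C2-C8 and C8-C9, and it stands next to C2, one end of the new bond C2-C5. C9 lies between C8 and C7, the atom at which C7-C3 forms.

A reaction energy is, for both members, the difference between the separate, relaxed molecules of the two sides, left-hand side subtracted from right-hand side; reaction energies are ranked with their signs, the more negative being the lower, and not ranked at 1.0 kcal/mol or less apart; the same structures, those optimised at B3LYP-D3(BJ)/def2-SVP, are used at both levels; gas phase and electronic energy are common to the four reaction energies.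

The phenyl member has a reaction energy of -45.3 kcal/mol at M06-2X/def2-TZVP, the trifluoromethyl member one of -46.8 kcal/mol: the trifluoromethyl member is lower in reaction energy by 1.5 kcal/mol.

The phenyl member's reaction energy at ωB97M-V/def2-TZVP amounts to -50.6 kcal/mol, the trifluoromethyl member's to -52.3 kcal/mol: the trifluoromethyl member is lower in reaction energy by 1.7 kcal/mol.

The difference, the trifluoromethyl member's reaction energy less the phenyl member's, is itself a reaction energy: that of a formal exchange, the trifluoromethyl member's reaction run forwards and the phenyl member's run backwards.

The shifts from M06-2X/def2-TZVP to ωB97M-V/def2-TZVP are -5.3 kcal/mol (the phenyl member) and -5.5 kcal/mol (the trifluoromethyl member); the difference was -1.5 kcal/mol and becomes -1.7 kcal/mol: a change of 0.2 kcal/mol.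

For 550 counted pairs from 320 reactions of the class, signs aside, the median is 4.8 kcal/mol for a reaction energy's shift and 0.5 kcal/mol for a difference's change, and 0.8 kcal/mol bounds the change in eight pairs out of ten; for the 435 pairs that can be ranked at M06-2X/def2-TZVP, the ranking at ωB97M-V/def2-TZVP is the same in 402, reversed in none and too close to call in 33; this pair is one of the pairs counted for the class.

For one more pair from the class, no correction is applied: the difference at M06-2X/def2-TZVP is taken over at ωB97M-V/def2-TZVP, and eight times out of ten that misses by 0.8 kcal/mol or less; of the 435 ranked pairs the ranking survives in 402; single reaction energies are shifted at least twice as much, 4.8 kcal/mol against 0.5 kcal/mol in the median; the counts compare one setting with the other and give no verdict on either level.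

This pair's own difference changes by 0.2 kcal/mol between the two settings, within the rule's 0.8 kcal/mol; and the trifluoromethyl member keeps the lower reaction energy from M06-2X/def2-TZVP to ωB97M-V/def2-TZVP.

How often such an estimate holds was counted on some computed cases of the class; for further cases it may hold less often.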